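`C[Si](C)(C)/[CH:5]=[CH:3]/[CH2:4][B:2](Cl)Cl>>C[Si](C)(C)[C@H:5]([CH:3]=[CH2:4])[B:2](Cl)Cl`

`FC(F)(F)O/[CH:5]=[CH:3]/[CH2:4][B:2](Cl)Cl>>FC(F)(F)O[C@@H:5]([CH:3]=[CH2:4])[B:2](Cl)Cl`

One class holds both reactions shown: taken from left to right as drawn, either one is a 1,3-borotropic shift of an allylboron compound.

The single change between the two reactions is the group on C5: a trimethylsilyl group in the trimethylsilyl member, a trifluoromethoxy group in the trifluoromethoxy member. On the left-hand side of each reaction stands an allylboron compound. Its boron atom B2 carries two chlorine atoms and is bonded to the methylene carbon C4; C4 is bonded to C3, and C3 is joined to C5 by a double bond. On the right-hand side stands an isomer in which B2, with its two chlorine atoms, is bonded to C5, and C3 and C4 form a terminal vinyl group on C5. For both reactions, the right-hand side has a B2-C5 bond that the left-hand side lacks, and the B2-C4 bond is gone. C3-C5 drops to a single bond, and C4-C3 rises to a double bond. The changed group is bonded to C5 on each side, and C5 is an atom whose bonds change. The atom attached to C5 is silicon in the trimethylsilyl member and oxygen in the trifluoromethoxy member. On the right-hand side, C5 is a stereocentre, bearing the group, B2, C3 and a hydrogen atom.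

The four numbers rest on the structures optimised at B3LYP-D3(BJ)/def2-SVP; which member has the lower, that is the more negative, reaction energy is said only for differences above 1.0 kcal/mol; the reaction energies compared are electronic ones, for the gas phase; right-hand side less left-hand side, taken between the reactant and the product, each at its lowest located minimum: that is either member's reaction energy. The trimethylsilyl member has a reaction energy of -5.3 kcal/mol at M06-2X/def2-TZVP, the trifluoromethoxy member one of 4.3 kcal/mol; the trimethylsilyl member's reaction energy is the lower of the two, by 9.6 kcal/mol. At ωB97M-V/def2-TZVP the reaction energy of the trimethylsilyl member is -4.9 kcal/mol and that of the trifluoromethoxy member 3.8 kcal/mol; the difference comes to 8.7 kcal/mol, and the lower value belongs to the trimethylsilyl member. Run the trifluoromethoxy member's reaction forwards and the trimethylsilyl member's backwards, on paper: the energy of that exchange is the trifluoromethoxy member's reaction energy less the trimethylsilyl member's. The trimethylsilyl member's reaction energy shifts by +0.4 kcal/mol between M06-2X/def2-TZVP and ωB97M-V/def2-TZVP; the trifluoromethoxy member's shifts by -0.5 kcal/mol; with its sign, the difference is +9.6 kcal/mol before and +8.7 kcal/mol after the change, 0.9 kcal/mol apart. From 95 reactions of this class 130 pairs were formed and counted: a pair's difference changes by a median of 0.6 kcal/mol, against 0.4 kcal/mol for a reaction energy alone, both as sizes; in eight pairs out of ten the change is 1.0 kcal/mol or less; a lower member is named at M06-2X/def2-TZVP in 99 pairs; at ωB97M-V/def2-TZVP that member stays lower in 95, gives way in none, and the call is too close in 4; this pair was itself counted for the class. For a pair of the class that was not counted, the difference at M06-2X/def2-TZVP is kept as the estimate at ωB97M-V/def2-TZVP, with 1.0 kcal/mol either way covering eight cases out of ten; the lower member stays the lower in 95 of 99 pairs that can be ranked; here the difference is no steadier than a single reaction energy, whose median shift is 0.4 kcal/mol against 0.6 kcal/mol; agreement between the two settings is counted; the accuracy of either level is a separate matter. For this pair the rule is off by 0.9 kcal/mol, a miss within the 1.0 kcal/mol that covers eight pairs in ten; at M06-2X/def2-TZVP as at ωB97M-V/def2-TZVP, the lower reaction energy belongs to the trimethylsilyl member.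

How often such an estimate holds was counted on some computed cases of the class; for further cases it may hold less often.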